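`[N-:3]=[N+:7]=[O:4].COC(OC)[C:6](C)=[CH2:8]>>COC(OC)[C@:6]1(C)[N:3]=[N:7][O:4][CH2:8]1`

`[N-:3]=[N+:7]=[O:4].C[C:6](CC#N)=[CH2:8]>>C[C@:6]1(CC#N)[N:3]=[N:7][O:4][CH2:8]1`

As drawn, from left to right, either reaction is a 1,3-dipolar cycloaddition of nitrous oxide to an alkene.

What stays the same in both reactions: nitrous oxide is a linear chain of three atoms, with N3 at one end, N7 in the middle and O4 at the other end. The drawing puts the negative formal charge on N3 and the positive one on N7. Each alkene has a terminal methylene carbon, C8, double-bonded to C6, and C6 carries a methyl group. Two bonds form, O4-C8 and N3-C6, so the ends of the chain close onto the two alkene carbons. C8-C6 drops to a single bond, and O4-N7 drops to a single bond as well. Nothing leaves: every atom of both reactants ends up in the product.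

The one change is the other substituent on C6. In the dimethoxymethyl member it is a carbon with one hydrogen and two methoxy groups, bound straight to C6. In the cyanomethyl member it is a methylene bound to C6 and carrying a cyano group. Either way the group sits directly on C6, an atom of the new bond N3-C6.

The products are neutral five-membered rings, read round as C6, N3, N7, O4, C8, with a double bond between the two nitrogens. In each, C6 is a ring carbon bearing the methyl group and the varied group.

At 1.0 kcal/mol or less a gap counts as too close to call; both members' barriers are counted from the separated molecules; every barrier below is an electronic energy in the gas phase; both levels use one set of geometries, optimised at B3LYP-D3(BJ)/def2-SVP.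

For the dimethoxymethyl member the barrier at B3LYP/def2-SVP is 28.6 kcal/mol, for the cyanomethyl member it is 30.3 kcal/mol, a gap of 1.7 kcal/mol with the dimethoxymethyl member as the lower.

At B3LYP-D3(BJ)/def2-SVP one finds a barrier of 22.8 kcal/mol for the dimethoxymethyl member and of 25.1 kcal/mol for the cyanomethyl member; between the two lies a gap of 2.3 kcal/mol, the dimethoxymethyl member being the lower.

Set against B3LYP/def2-SVP, B3LYP-D3(BJ)/def2-SVP moves the dimethoxymethyl member's barrier by -5.8 kcal/mol and the cyanomethyl member's by -5.2 kcal/mol; the gap between the two, counted as the cyanomethyl member's barrier less the dimethoxymethyl member's, changes from +1.7 kcal/mol to +2.3 kcal/mol, by 0.6 kcal/mol.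

With 214 pairs of 201 reactions of this class counted, barriers move by 5.6 kcal/mol in the median, gaps by 0.4 kcal/mol, each taken without its sign; in eight of ten pairs the gap moves by 0.8 kcal/mol at most; counted over the 111 pairs whose gap is called at B3LYP/def2-SVP: the same order at B3LYP-D3(BJ)/def2-SVP in 100, the other order in none, too close to call in 11; this pair is among those counted.

When a further pair of the class is taken up, the gap at B3LYP-D3(BJ)/def2-SVP is usually found within 0.8 kcal/mol of the gap at B3LYP/def2-SVP; a single barrier is another matter: its median move, 5.6 kcal/mol, is at least twice the gap's, 0.4 kcal/mol; these numbers are on the change of level alone, not on how true either level is.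

Here the gap moves by 0.6 kcal/mol, which is within the allowance of 0.8 kcal/mol; the pair's order holds: the dimethoxymethyl member has the lower barrier at B3LYP/def2-SVP and at B3LYP-D3(BJ)/def2-SVP.

How often such an estimate holds was counted on some computed cases of the class; for further cases it may hold less often.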